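Here is the structure on our board: `[CH2:4]1[CH2:1][C:2]([OH:8])([CH3:10])[CH2:7][CH2:9][N:6]1[c:3]1[cH:5]c(NC(N2c3nc(ccc3CCC2)C=O)=O)ncc1C#N`. We start at the aldehyde on the pyridine ring of the fused bicycle and walk along. That pyridine ring shares an edge with a saturated ring, whose nitrogen carries the urea carbonyl. The urea's other nitrogen takes us onto a second pyridine ring, and we step through C5 to C3, with the cyano group on the next ring carbon. From C3 we cross to N6 and enter the piperidine ring: C4 and C9 flank N6, C1 and C7 come next, and C2 sits opposite N6, carrying the hydroxyl O8 and the methyl C10. The moving part is this whole ring, C1-C4-N6-C9-C7-C2. No bond forms or breaks: this is a piperidine ring moving out of its chair. In the chair, C10 on C2 is axial and O8 on C2 is equatorial. The path starts from this chair, which need not be the lower one. The source of coordinates and energies is a neural network potential named OrbMol v2.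

The forecaster began from the familiar chair to twist-boat change of a cyclohexane-like ring. It reasoned that the electron-poor pyridine ring pulled N6 toward flatness through conjugation, and that the torsions about C4-N6 and C9-N6 were softer than carbon-carbon ones, which should trim both the barrier and the end energy a little. It judged that axial C10 felt crowding from hydrogens on the same face of the ring, and that leaving the chair relieved part of this. The hydroxyl O8 looked too small to matter much, and it saw no useful internal hydrogen bond to N6, whose lone pair was tied up with the aryl ring. The cyano group beside N6 was taken to turn the aryl ring a little, with scant change along the path. It therefore settled on a barrier a little under the cyclohexane value and a somewhat cheaper twist-boat.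

What does the ring do once it moves? The ring starts as a chair and ends as a twist-boat. The ring's puckering amplitude moves from 0.56 Å through 0.61 Å at the saddle to 0.76 Å. What does N6 do on the way? The sum of the three bond angles at N6 goes from about 350° in the chair to 360° in the transition structure and to about 360° in the twist-boat. The twist about N6-C3 (zero when flat) is about 5° at the saddle point, and the group joined through N6-C3 turns as well. The scale is gas-phase electronic energy, from the first minimum. The ring pays a 6.8 kcal/mol barrier to reach the saddle point. The barrier rests on a single initial conformer. The step ends 2.7 kcal/mol above its start, which leaves 4.1 kcal/mol for the reverse step. The potential approximates ωB97M-V in def2-TZVPD. Now we score the forecaster. The guess of 9.3 kcal/mol for the barrier proved 2.5 kcal/mol too high. On end minus start the forecaster said 4.6 kcal/mol, which is 1.9 kcal/mol too high. The step ends short of the inverted chair, which was not calculated.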